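In `C[C:2](O)([C:7]#N)[C:4](N)=[O:1]` the carbon C2 is quaternary. It carries a methyl group, a hydroxyl group, the cyano group through C7, and the amide carbon C4. C4 in turn holds an amino group and the carbonyl oxygen O1. The atoms O1 and C7 are thus both attached, through C4 and directly, to C2, and they are separated by two intervening atoms in the chain O1, C4, C2, C7.

The product `C/[C:2](O)=[C:4](/N)[O:1][C:7]#N` has the cyano group on oxygen. Reading the two drawings side by side, C7-O1 forms and C2-C7 breaks. C2-C4 rises to a double bond, while C4-O1 drops to a single bond. The methyl and hydroxyl groups stay on C2 and the amino group stays on C4, so the product is an alkene bearing oxygen substituents at both ends and nitrogen at one. The nitrile triple bond is drawn unchanged throughout. At the saddle point the reacting atoms O1, C4, C2 and C7 form a ring of four atoms, and the cyano carbon passes from one end of that ring to the other.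

The saddle point and the minima on either side of it were optimised at B3LYP-D3(BJ)/def2-SVP in the gas phase, and every other level discussed below is a single point on those structures. Two questions remain open for this case. How high is the barrier for a cyano shift through such a ring? And how does the number depend on the level at which the energy is evaluated?

As a convention for what comes next, energies are given in electronic energy at B3LYP-D3(BJ)/def2-SVP in the gas phase, unless something else is named, and a barrier is counted from the minimum at the reactant end of the path. For the shift of the cyano group the optimisation level returns a barrier in electronic energy above the minimum at the reactant end of the path at B3LYP-D3(BJ)/def2-SVP in the gas phase that comes to 83.2 kcal/mol. The energy between the end points at the same level is a 41.3 kcal/mol reaction energy in electronic energy between the minima at the two ends of the path at B3LYP-D3(BJ)/def2-SVP in the gas phase.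

The nearest relative by name is the same method with the dispersion term removed, which yields a barrier in electronic energy above the minimum at the reactant end of the path at B3LYP/def2-SVP//B3LYP-D3(BJ)/def2-SVP in the gas phase that comes to 82.6 kcal/mol. On the role of that term, at B3LYP-D3(BJ)/def2-SVP, in electronic energy, the D3(BJ) dispersion term moves the barrier, counted from the minimum at the reactant end of the path, by 0.6 kcal/mol, which counts as about the same.

Next come the two levels with the triple-zeta basis set. One of them assigns the step a barrier in electronic energy above the minimum at the reactant end of the path at M06-2X/def2-TZVP//B3LYP-D3(BJ)/def2-SVP in the gas phase that comes to 85.0 kcal/mol. Against the level of the geometry, going from B3LYP-D3(BJ)/def2-SVP to M06-2X/def2-TZVP//B3LYP-D3(BJ)/def2-SVP, in electronic energy in the gas phase, raises the barrier, counted from the minimum at the reactant end of the path, by 1.8 kcal/mol. For the cyanate product this level has a 39.5 kcal/mol reaction energy in electronic energy between the minima at the two ends of the path at M06-2X/def2-TZVP//B3LYP-D3(BJ)/def2-SVP in the gas phase.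

The remaining level places the saddle point at a barrier in electronic energy above the minimum at the reactant end of the path at ωB97M-V/def2-TZVP//B3LYP-D3(BJ)/def2-SVP in the gas phase that comes to 84.9 kcal/mol. Its companion value for the two minima is a 42.7 kcal/mol reaction energy in electronic energy between the minima at the two ends of the path at ωB97M-V/def2-TZVP//B3LYP-D3(BJ)/def2-SVP in the gas phase. As to the shift, going from B3LYP-D3(BJ)/def2-SVP to ωB97M-V/def2-TZVP//B3LYP-D3(BJ)/def2-SVP, in electronic energy in the gas phase, raises the barrier, counted from the minimum at the reactant end of the path, by 1.7 kcal/mol.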